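Let us put the step on the board: `[CH2:5]=[CH:6]COc1[c:4]c2c(C[C@H]([C@]3([C@H](O)[C@@H](CO3)C)O2)C)c(C)cc1=O>>O=c1cc(C)c2C[C@@H](C)[C@]3([C@H](O)[C@H](C)CO3)Oc2[c:4]2[CH2:5][CH:6]COc12`.

We begin with the ring carbon C4, which carries no hydrogen and bears the unpaired electron. On one side of it stands a ring carbon with the allyl ether oxygen, and that carbon adjoins the ketone carbon. On the other side stands a ring carbon with an oxygen of the fused ring. The carbocycle is seven-membered and also carries a methyl group. In the allyl group, C5 is the methylene end and C6 is the inner alkene carbon.

In kind, the step is a six-membered ring closure by an aryl radical on an allyl group.

So C5-C4 forms, and C5-C6 becomes a single bond. In the product we see the unpaired electron drawn on C6.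

The forecaster reasoned that a carbon radical with its electron in an in-plane orbital should be very reactive. The forecaster argued that a strong carbon-carbon sigma bond would replace a pi bond, and that the step should be strongly exothermic. It expected an early transition state with a long forming bond. The forecaster thought the tether the main penalty, because the alkene would have to reach over into the radical's in-plane lobe. It expected the barrier to carry that penalty and the tether to compress the forming bond slightly.

Now we turn to the transition state. The computed structure shows C5-C4 of length 2.30 Å at the saddle. The forecast of 2.27 Å for C5-C4 came out 0.03 Å too short.

What about the alkene? We write down a C5-C6 distance of 1.32 Å at the start of the path and a C5-C6 distance of 1.34 Å at the transition state.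

What is the barrier? The zero is the minimum on the reactant side, with gas-phase electronic energy. Both energies and geometries come from a neural network potential, OrbMol v2.

The reactant faces a 6.4 kcal/mol barrier. The blind guess of 7.0 kcal/mol for the barrier was 0.6 kcal/mol too high. The barrier is that of one starting conformer.

Finally we look at the product, where the computation returns C5-C4 of length 1.52 Å at the path's product end and a C5-C6 distance of 1.48 Å at the product end of the path. The energy balance of the step is a -30.4 kcal/mol reaction energy between the path's two minima. The potential approximates ωB97M-V/def2-TZVPD.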